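`Clc1ccc([CH2:2][C:5][Cl:7])cc1`

What does swapping the dimethoxymethyl group on C2 for a 4-chlorophenyl group do to this hydrogen shift?

Good question, and the place to begin is the drawings. Here is the 4-chlorophenyl member, `Clc1ccc([CH2:2][C:5][Cl:7])cc1>>Clc1ccc(/[CH:2]=[CH:5]\[Cl:7])cc1`, and here is the dimethoxymethyl member, `COC(OC)[CH2:2][C:5]Cl>>COC(OC)/[CH:2]=[CH:5]\Cl`. Read the reacting atoms in each. C5 carries a chlorine, is bonded to C2, and has no hydrogen as drawn. C2 carries two hydrogens, one of them H2, and the group that varies. In one member that group is a benzene ring with its own chlorine on the opposite ring carbon; in the other it is a carbon bearing two methoxy groups and one hydrogen. In the step, H2 moves across: H2-C5 forms, H2-C2 breaks, and C2-C5 rises to a double bond. The change sits directly on an atom that loses a bond, and one atom away from C5, the atom that receives H2.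

That leaves three things open. How high is each barrier? How far have the bonds come at each transition state? Where does each step end?

Start with the barrier. Unless something else is named, an energy here is an electronic energy at ωB97M-V/def2-TZVP on geometries from B3LYP-D3(BJ)/def2-SVP in the gas phase and a barrier is counted from the reactant at its lowest located minimum. Across this pair, going from the dimethoxymethyl member to the 4-chlorophenyl member lowers the barrier in electronic energy above the reactant at its lowest located minimum at ωB97M-V/def2-TZVP//B3LYP-D3(BJ)/def2-SVP in the gas phase by 1.4 kcal/mol, from 11.5 kcal/mol to 10.1 kcal/mol.

Now look inside each transition state. By bond order is meant the Wiberg bond order in the IAO basis, at B3LYP-D3(BJ)/def2-SVP. The varied group stands on C2. The bond to ask about next is H2-C2, the one that breaks on that very atom. The share of its change in bond order that H2-C2 has made at the transition state of the 4-chlorophenyl member, 40%, is smaller than that at the transition state of the dimethoxymethyl member, 47%. Then comes H2-C5, on the carbon that bears the chlorine. The share of its change in bond order that H2-C5 has made at the transition state of the dimethoxymethyl member, 45%, is larger than that at the transition state of the 4-chlorophenyl member, 37%. The two bonds can also be taken as a pair. The mean share of their change in bond order that the two forming and breaking bonds have made at the transition state of the 4-chlorophenyl member, 39%, is smaller than that at the transition state of the dimethoxymethyl member, 46%.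

Now place each transition state on the path. The transition state of the dimethoxymethyl member is central, and the transition state of the 4-chlorophenyl member is early.

How evenly do the two bonds change in each member? The synchronicity at the transition state of the dimethoxymethyl member, 0.97, and that at the transition state of the 4-chlorophenyl member, 0.96, are about the same.

Where does each step end, once H2 has arrived on C5? The reaction energy in electronic energy between the reactant and the product, each at its lowest located minimum at ωB97M-V/def2-TZVP//B3LYP-D3(BJ)/def2-SVP in the gas phase for the dimethoxymethyl member, -57.4 kcal/mol, is higher than that for the 4-chlorophenyl member, -59.3 kcal/mol.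

Back at the two barriers, the barrier in electronic energy above the reactant at its lowest located minimum at B3LYP-D3(BJ)/def2-SVP in the gas phase for the dimethoxymethyl member, 11.8 kcal/mol, is higher than that for the 4-chlorophenyl member, 9.5 kcal/mol.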